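What could the forecaster see? It saw the drawn structures and the list of bonds that change, and it saw no number of the calculation.

The step, with its labels, is `[C@@]1(C=C[C@H]([C@@H](O1)[C@@H]([C@@H](CO)O)O)NC(C)=O)(SCC)[C@]([O-:4])(OCC(F)(F)F)[NH+:3]1CCCC1.[c:2]1([nH:5]cccc1)=[O:9]>>CC(=O)N[C@@H]1C=C[C@@](O[C@H]1[C@@H]([C@@H](CO)O)O)([C@]([OH:4])(OCC(F)(F)F)[N:3]1CCCC1)SCC.c1[n:5][c:2](ccc1)[OH:9]`. In the substrate O4 carries a negative charge and N3 a positive one, on the same carbon, and N3 bears H3. In the pyridone N5 bears H5 and O9 stands on C2. The bonds O4-H5 and H3-O9 form, and N3-H3 and N5-H5 break.

The drawing shows a proton relay via 2-pyridone that turns a zwitterionic tetrahedral adduct into the neutral form.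

How high should the barrier be? The forecaster reasoned that the separated charges on nearby atoms would be poorly stabilised. It expected a strongly downhill step. Little reorganisation should be needed, and the forecaster inferred that the electronic barrier should shrink further once zero-point loss of the two stretching modes entered the free energy.

How far should the bonds to the two protons stretch? The forecaster reasoned that O4 was the strongest base present and that the N5-H5 bond was fairly acidic. It expected H5 to move first, so that O4-H5 should be only moderately longer than a normal hydroxyl bond at the transition state. It expected the transfer of H3 to be the harder part, since the pyridone would need to build up negative charge for O9 to take that proton. The N3-H3 bond should be clearly stretched at the transition state.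

OrbMol v2 (a neural network potential) provided both energies and geometries. Gas-phase free energy (Grimme's treatment of low modes, 298 K, 1 atm) is meant, measured from the path's first minimum, where nothing else is named; at the start of the path the molecules form a single complex.

What is the barrier? The step has a barrier that comes to 3.6 kcal/mol. The blind guess of 3.0 kcal/mol for the barrier ended up 0.6 kcal/mol too low. The barrier rests on one starting conformer.

How much of each bond remains at the saddle point? The Wiberg bond orders were computed with GFN2-xTB. For the two bonds to H5 the computed structure has O4-H5 with a bond order of 0.51 at the transition state and N5-H5 with a bond order of 0.35. For the two bonds to H3 it has N3-H3 with a bond order of 0.68 and H3-O9 with a bond order of 0.20. The carbon-oxygen bond of the pyridone appears as O9-C2 with a bond order of 1.40.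

Where does H5 stand? The two outer structures offer N5-H5 at 1.06 Å at the reactant end of the path and O4-H5 at 0.99 Å at the path's end. Next come N5-H5 at 1.36 Å at the saddle and O4-H5 at 1.14 Å at the saddle point. The guess of 1.12 Å for O4-H5 turned out 0.02 Å too short.

Where does H3 stand? The same outer structures have N3-H3 of length 1.04 Å at the reactant end of the path and H3-O9 at 1.00 Å at the end of the path. Alongside them stand H3-O9 at 1.48 Å at the saddle point and N3-H3 at 1.10 Å at the transition state. The forecast of 1.18 Å for N3-H3 lay 0.08 Å too long. The potential aims to copy ωB97M-V/def2-TZVPD. The energy of the saddle point was lowered by three tenths of a kcal/mol, to agree with DFT on like steps.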